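Start with the drawing, substrate and product side by side: `COC(=O)c1ccc([C:7](=[O:4])/[CH:1]=[CH:5]\[O:3][C:2](C)=O)cc1>>COC(=O)c1ccc(/[C:7]([O:4][C:2](C)=O)=[CH:1]/[CH:5]=[O:3])cc1`. On the left, C7 carries the ketone oxygen O4 and the benzene ring with the methyl ester on it. C7 is joined to C1, and C1 is double-bonded to C5. C5 carries O3, and O3 holds the acetyl group through its carbonyl carbon, C2. On the right, that acetyl group sits on O4, and C5 has become an aldehyde carbon with O3 as its oxygen. One bond forms and one breaks: O4-C2 forms, O3-C2 breaks. Along the chain, the double bonds trade places: C7-C1 rises to a double bond, C1-C5 drops to a single bond, O4-C7 drops to a single bond and C5-O3 rises to a double bond. The ester on the ring and the ring itself are drawn alike on both sides.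

The step drawn here, read from left to right, is a 1,5-shift of an acyl group between the two oxygens of an enol ester of a 1,3-dicarbonyl compound.

How high is the saddle point between these two structures? Does that height stay the same from one kind of energy to the next? And from which minimum is it counted?

To put a figure on it, energies are given in electronic energy at ωB97M-V/def2-TZVP//B3LYP-D3(BJ)/def2-SVP in the gas phase, unless something else is named, and a barrier is counted from the reactant at its lowest located minimum. The calculation gives a 16.7 kcal/mol barrier in electronic energy above the reactant at its lowest located minimum at ωB97M-V/def2-TZVP//B3LYP-D3(BJ)/def2-SVP in the gas phase for moving the acetyl group from O3 to O4.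

Now bring in the vibrations, one correction at a time. With zero-point energy included, the same saddle point has a 16.3 kcal/mol barrier in electronic energy with zero-point energy above the reactant at its lowest located minimum at ωB97M-V/def2-TZVP//B3LYP-D3(BJ)/def2-SVP in the gas phase. Going from electronic energy to electronic energy with zero-point energy at B3LYP-D3(BJ)/def2-SVP in the gas phase moves the barrier, counted from the reactant at its lowest located minimum, by 0.5 kcal/mol, which counts as about the same.

Enthalpy comes next, with a 15.7 kcal/mol barrier in enthalpy above the reactant at its lowest located minimum at ωB97M-V/def2-TZVP//B3LYP-D3(BJ)/def2-SVP in the gas phase. Going from electronic energy to enthalpy at B3LYP-D3(BJ)/def2-SVP in the gas phase lowers the barrier, counted from the reactant at its lowest located minimum, by 1.1 kcal/mol.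

Free energy is the number a chemist usually asks for, and the harmonic treatment yields a 17.9 kcal/mol barrier in free energy (harmonic, 1 atm) above the reactant at its lowest located minimum at ωB97M-V/def2-TZVP//B3LYP-D3(BJ)/def2-SVP in the gas phase. Going from electronic energy to free energy (harmonic, 1 atm) at B3LYP-D3(BJ)/def2-SVP in the gas phase raises the barrier, counted from the reactant at its lowest located minimum, by 1.2 kcal/mol.

The treatment of low modes after Grimme gives each vibration an entropy between that of a harmonic oscillator and that of a free rotor, closer to the rotor the softer the vibration, while zero-point energy and enthalpy stay harmonic. Handled that way, the step has a 17.2 kcal/mol barrier in free energy (low modes after Grimme, 1 atm) above the reactant at its lowest located minimum at ωB97M-V/def2-TZVP//B3LYP-D3(BJ)/def2-SVP in the gas phase. Going from electronic energy to free energy (low modes after Grimme, 1 atm) at B3LYP-D3(BJ)/def2-SVP in the gas phase moves the barrier, counted from the reactant at its lowest located minimum, by 0.5 kcal/mol, which counts as about the same.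

The last switch is the standard state. The harmonic treatment then leaves a 17.9 kcal/mol barrier in free energy (harmonic, 1 M) above the reactant at its lowest located minimum at ωB97M-V/def2-TZVP//B3LYP-D3(BJ)/def2-SVP in the gas phase. With the low modes after Grimme, the figure is a 17.2 kcal/mol barrier in free energy (low modes after Grimme, 1 M) above the reactant at its lowest located minimum at ωB97M-V/def2-TZVP//B3LYP-D3(BJ)/def2-SVP in the gas phase.

Next comes the starting point of the count. Every barrier so far starts from the reactant at its lowest located minimum. The path also has a minimum of its own at its reactant end. The same saddle point has a 14.6 kcal/mol barrier in electronic energy above the minimum at the reactant end of the path at ωB97M-V/def2-TZVP//B3LYP-D3(BJ)/def2-SVP in the gas phase.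

Where does the step lead? The path shows a reaction energy of -0.2 kcal/mol in electronic energy between the minima at the two ends of the path at B3LYP-D3(BJ)/def2-SVP in the gas phase. The step has a reaction energy of 0.8 kcal/mol in electronic energy between the minima at the two ends of the path at ωB97M-V/def2-TZVP//B3LYP-D3(BJ)/def2-SVP in the gas phase.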